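`C[c:8]1[cH:5][cH:6]c(=O)o[cH:7]1.c1coc([C:1]#[CH:2])n1>>C[C:8]1=[CH:5][C@H:6]2C(=O)O[C@@H:7]1[C:1](c1ncco1)=[CH:2]2`

`C[c:8]1[cH:5][cH:6]c(=O)o[cH:7]1.CC(C)(C)[C:1]#[CH:2]>>CC(C)(C)[C:1]1=[CH:2][C@@H:6]2C(=O)O[C@H:7]1[C:8](C)=[CH:5]2`

One class holds both reactions shown: taken from left to right as drawn, either one is a Diels-Alder reaction of a 2-pyrone with an alkyne.

Single change between the two: the group on C1, oxazol-2-yl in the oxazol-2-yl member and tert-butyl in the tert-butyl member. The oxazol-2-yl group is a five-membered ring with one oxygen and one nitrogen, attached through the carbon between them. The tert-butyl group is attached through a carbon carrying three methyl groups.

Left-hand side, both members: the same methyl-bearing pyrone plus a terminal alkyne, with the methyl group on C8. Each right-hand side is a single bridged bicyclic lactone containing a six-membered carbon ring. Note for later: the lactone's carbonyl carbon and ring oxygen form the bridge between C6 and C7.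

Two bonds are new on the right, the same in both members: C6-C2 and C7-C1. No bond between two atoms is gone outright; the changes elsewhere are changes of drawn bond type. C2-C1 is a triple bond on the left and a double bond on the right. C5-C8 is a double bond on the right, while C6-C5 and C8-C7 are single bonds there.

Position of the changed group: directly on C1, an atom whose bonds change. On the left, it sits on an alkyne carbon. On the right, it sits on a double-bond carbon of the new ring, with C2 and C7 as ring neighbours. C6 is one atom past C2.

Neither the kind of energy nor the level changes: each number is an electronic reaction energy at B3LYP-D3(BJ)/def2-SVP; lower means further towards the negative; at 1.0 kcal/mol or less apart, two reaction energies are too close to call; both reaction energies are defined alike: the difference between the separate, relaxed molecules of the two sides, with the left-hand side subtracted; reactants and products keep their gas-phase structures, and the solvent model is applied to these in a single-point calculation.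

The oxazol-2-yl member's reaction energy in the gas phase amounts to -45.3 kcal/mol, the tert-butyl member's to -39.0 kcal/mol: the oxazol-2-yl member is lower in reaction energy by 6.3 kcal/mol.

The reaction energies in a conductor-like polarizable continuum model of toluene are -43.7 kcal/mol (the oxazol-2-yl member) and -38.0 kcal/mol (the tert-butyl member); the oxazol-2-yl member's reaction energy is the lower of the two, by 5.7 kcal/mol.

Run the tert-butyl member's reaction forwards and the oxazol-2-yl member's backwards, on paper: the energy of that exchange is the tert-butyl member's reaction energy less the oxazol-2-yl member's.

From the gas phase to the conductor-like model of toluene, +1.6 kcal/mol is the shift of the oxazol-2-yl member's reaction energy and +1.0 kcal/mol that of the tert-butyl member's; the difference was +6.3 kcal/mol and becomes +5.7 kcal/mol: a change of 0.6 kcal/mol.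

The count for this class covers 533 pairs built from 315 reactions: the median sizes are 1.1 kcal/mol for the shift of a reaction energy and 0.3 kcal/mol for the change of a difference; in eight pairs out of ten the change stays at 0.5 kcal/mol or less; a lower member is named in the gas phase in 414 pairs; in the conductor-like model of toluene that member stays lower in 395, gives way in none, and the call is too close in 19; that count includes this pair.

Looking ahead to the next pair of this class, the difference in the conductor-like model of toluene can be put equal to the one in the gas phase, a rule that is off by 0.5 kcal/mol or less eight times out of ten; of the 414 ranked pairs the ranking survives in 395; one reaction energy alone shifts by 1.1 kcal/mol in the median, at least double the 0.3 kcal/mol of a difference; the counts compare one setting with the other and give no verdict on the continuum model.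

In this pair the difference changes by 0.6 kcal/mol, outside the rule's 0.5 kcal/mol; the oxazol-2-yl member stays the lower member, in the gas phase and in the conductor-like model of toluene.

How often such an estimate holds was counted on some computed cases of the class; for further cases it may hold less often.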